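`[H]/[N:11]=[CH:13]\C.C[C:4](N)=[O:2]>>C[C@@:4]1(N)[O:2][C@H:13](C)[NH:11]1` is the first reaction of the case discussed here, and `C[C:12]1([OH:5])C(N)=[CH:7]1.N[N:10]=[O:9]>>C[C:12](/C(N)=[CH:7]\[N:10](N)[OH:9])=[O:5]` is the second reaction. Both are additions in which two neutral molecules built from carbon, nitrogen, oxygen and hydrogen join into a single product, and the two share no molecule.

The first reaction brings together an imine and an amide. The imine, `[H]/[N:11]=[CH:13]\C`, is ethanimine: the carbon C13 bears a methyl group and a hydrogen and is doubly bonded to the nitrogen N11, which carries one hydrogen of its own. The amide, `C[C:4](N)=[O:2]`, is acetamide: the carbonyl carbon C4 bears a methyl group and an amino group and is doubly bonded to the oxygen O2. The two double bonds combine head to tail, and two bonds form. The imine nitrogen is joined to the carbonyl carbon, where C4-N11 forms, and the carbonyl oxygen is joined to the imine carbon, where O2-C13 forms. C4-O2 drops to a single bond, and C13-N11 drops to a single bond. At the saddle point the reacting atoms C4, O2, C13 and N11 form a ring of four atoms. The product `C[C@@:4]1(N)[O:2][C@H:13](C)[NH:11]1` is a saturated four-membered heterocycle, an oxazetidine, in which oxygen and nitrogen are each bonded to both ring carbons. C4 has become a carbon with four single bonds to four different partners: the methyl group, the amino group it had from the start, O2 and N11. C13 keeps its methyl group and its hydrogen, and N11 keeps its hydrogen. Two stereocentres, C4 and C13, are present at the end that were absent at the start. All ten bonds to hydrogen of the two reactants are found again in the product.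

Each barrier is counted from the separated molecules; all stand at ωB97M-V/def2-TZVP on geometries from B3LYP-D3(BJ)/def2-SVP in the gas phase. Zero-point and thermal terms come from a frequency calculation at B3LYP-D3(BJ)/def2-SVP, at 298.15 K. From electronic energy to free energy, the first reaction's barrier in kcal/mol reads 43.4 (electronic energy), 45.1 (zero-point energy added), 43.9 (enthalpy), 58.3 (free energy, harmonic, 1 atm), 56.2 (free energy, low modes after Grimme, 1 M).

The second reaction starts from a cyclopropenol and a nitrosamine. In `C[C:12]1([OH:5])C(N)=[CH:7]1` the three-membered ring consists of C12, C7 and an unlabelled carbon. C12 is the saturated ring atom and bears a methyl group and the hydroxyl group made of O5 and H5. C7 carries a hydrogen and is doubly bonded to the third ring carbon, which bears an amino group. The partner, `N[N:10]=[O:9]`, is the parent nitrosamine: an amino group on the nitrogen N10, which is doubly bonded to the oxygen O9. Two bonds form and two break. N10-C7 forms, tying the nitroso nitrogen to the olefinic carbon of the ring, and O9-H5 forms on the nitroso oxygen. C12-C7 breaks, which opens the three-membered ring, and O5-H5 breaks at the hydroxyl group. C12-O5 rises to a double bond, and N10-O9 drops to a single bond. The reacting atoms C12, O5, H5, O9, N10 and C7 form a ring of six atoms at the saddle point. The product `C[C:12](/C(N)=[CH:7]\[N:10](N)[OH:9])=[O:5]` is an open chain. C12 is now the carbonyl carbon of an acetyl group; the amino-bearing carbon next to it keeps its double bond to C7; C7 carries N10, and N10 holds its original amino group and the new hydroxyl group of O9 and the former H5. A ketone and a hydroxylated hydrazine unit are there at the end that were absent at the start, and the three-membered ring and the nitroso group are gone.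

For the second reaction, in kcal/mol: 43.2 in electronic energy, 41.6 with zero-point energy, 40.8 as an enthalpy, 53.6 as a free energy (harmonic, 1 atm), 52.2 as a free energy (low modes after Grimme, 1 M). From 1 atm to 1 M both free-energy barriers fall by 1.9 kcal/mol at 298.15 K (RT ln 24.46): in each reaction two molecules become one saddle point. Apart from the standard state, the last step moves the first reaction's barrier by about -0.3 and the second's by about +0.5 kcal/mol: the low modes' treatment after Grimme.

Read off the drawings, the two reactions are alike in several respects: each uses up a double bond to a heteroatom in at least one partner, each makes two new bonds within a cyclic array of reacting atoms, and each gives one product. They part in others. One closes a ring that stays in the product, the other opens a ring and leaves a chain. The cyclic array counts four atoms in one case and six in the other. A carbonyl group is consumed in the ring closure and created in the ring opening. On the part played by hydrogen, in the second reaction a hydrogen is among the atoms whose bonds form or break, in the first reaction none is; both start from two molecules and end as one.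

For the ring closure of amide and imine, among the 346 reactions from two molecules with no hydrogen among the atoms whose bonds form or break, whose changing bonds close a ring of four, the zero-point step has a median of +1.3 and its first and last tenth at +0.5 and +2.3 kcal/mol: the first reaction's, +1.7 kcal/mol, lies between these two tenths. With the hydroxyl hydrogen H5 passing from O5 to O9, -1.6 kcal/mol is the second reaction's zero-point step; the 241 reactions from two molecules, where a hydrogen goes from oxygen to oxygen, have a median of +0.1, with the first tenth at -1.2 and the last at +1.2 kcal/mol: it lies below the first. Amide plus imine against cyclopropenol plus nitrosamine: zero-point energy shifts the second reaction's barrier by -1.6 and the first reaction's by +1.7 kcal/mol; 3.3 kcal/mol lies between the two steps, and the lower one is the second reaction's. The first reaction has ten modes above 2,500 cm-1 in the two separate molecules and ten at the saddle point; the second has nine and eight; in both the first count equals the number of bonds to hydrogen atoms. Of the bonds to hydrogen in the cyclopropenol and the nitrosamine, O5-H5 is the bond that breaks, and of the two zero-point steps the modes above 2,500 cm-1 give +0.2 in the first reaction and -5.6 kcal/mol in the second, 5.8 kcal/mol apart, the lower in the second reaction; all other modes together give +1.5 in the first and +4.0 kcal/mol in the second. The zero-point step is the lower where a hydrogen is among the atoms whose bonds form or break, as in 72 of 100 pairs of this kind. The modes above 2,500 cm-1 are the stretches of the bonds to hydrogen; in the second reaction the hydrogen whose bond breaks has no such stretch at the saddle point, and that stretch's zero-point energy comes off the barrier. For the oxazetidine closure and the cyclopropene opening, in electronic energy the two barriers lie within 1.0 kcal/mol of each other; in free energy (low modes after Grimme, 1 M) the first reaction's is the higher by 4.0 kcal/mol.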